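In `C[c:6]1nc[cH:7][n:9][n:5]1` a methyl group sits on C6 and a hydrogen sits on C7. C6 is bonded to N5 and C7 to N9, and N5 and N9 are bonded to each other in the six-membered ring. In `CC[C:2]#[CH:1]` an ethyl group sits on C2, and a hydrogen sits on C1 at the end of the triple bond. As drawn, the step is `C[c:6]1nc[cH:7][n:9][n:5]1.CC[C:2]#[CH:1]>>CC[c:2]1[c:6](C)nc[cH:7][cH:1]1.[N:9]#[N:5]`. C6-C2 and C7-C1 form, C6-N5 and N9-C7 break, and N5 and N9 leave as `N#N`.

As drawn, from left to right, this step is a Diels-Alder reaction of a triazine or pyridazine with an alkyne in which dinitrogen leaves in the same kinetic step. From the saddle point the path followed at this level leads down to the aromatic ring and N2 and passes the bicyclic adduct's geometry without stopping at a minimum.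

The forecaster reasoned that making the two carbon-carbon bonds would control the barrier. It thought the ring would be only moderately electron-poor with a methyl group on C6 and no withdrawing group. The stiff linear alkyne should not add especially easily either. The forecaster expected an early transition state because the forming bonds would be the demanding part. It pictured a path in two stages: the carbon-carbon bonds would form over the saddle point, and the bicyclic adduct would then come apart with no barrier of its own. The forecaster reasoned that C6-N5 would be the weaker bond at the more substituted carbon and that it would give way before N9-C7.

Now the calculation. Energies are given in electronic energy at B3LYP-D3(BJ)/def2-SVP in the gas phase, unless something else is named, and a barrier is counted from the complex of the two partners. Bond orders are Wiberg bond orders in the IAO basis. The atoms to look at are C6, C2, C7 and C1: 1% into the stretch of the path in which the bonds change, the electronic energy at B3LYP-D3(BJ)/def2-SVP in the gas phase stands at 20.2 kcal/mol above the complex of the two partners; C6-C2 is 2.60 Å long (bond order 0.08), C7-C1 is 2.42 Å long (0.10), C6-N5 is 1.35 Å long (1.37), N9-C7 is 1.34 Å long (1.42).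

Where does the transition state lie? The transition state lies at 17% of the stretch of the path in which the bonds change. For the climb to the saddle point, the calculation gives a 30.5 kcal/mol barrier in electronic energy above the complex of the two partners at ωB97M-V/def2-TZVP//B3LYP-D3(BJ)/def2-SVP in the gas phase. The optimised geometry itself carries a 28.5 kcal/mol barrier in electronic energy above the complex of the two partners at B3LYP-D3(BJ)/def2-SVP in the gas phase. The blind forecast of 27.0 kcal/mol for the barrier in electronic energy above the complex of the two partners at B3LYP-D3(BJ)/def2-SVP in the gas phase was 1.5 kcal/mol too low, which counts as a hit. Turning to the position of the saddle point, the blind forecast that the transition state would be early holds: judged by how far the bond changes have come at the transition state, 20% on average (under 40% early, over 60% late), the transition state is early; the per cent of the stretch says where it lies on the way, which is another measure.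

Do the bonds change together or one after the other? Along the path C6-C2 changes before C6-N5, and along the path N9-C7 lags behind C7-C1. C6-N5 reaches half of its change at 68% of the stretch of the path in which the bonds change, and N9-C7 reaches half of its change at 67% of that stretch. The blind forecast that C6-N5 would change before N9-C7 along the path does not hold: along the path N9-C7 and C6-N5 change together.

On the shape of the path, the forecast that the path would run in two stages holds: the path runs in two stages through a single transition state, with no minimum between them.

The bonds to look at next are C6-N5 and N9-C7: 100% into the stretch of the path in which the bonds change, the electronic energy at B3LYP-D3(BJ)/def2-SVP in the gas phase stands at 62.9 kcal/mol below the complex of the two partners; C6-C2 is 1.43 Å long (bond order 1.27), C7-C1 is 1.41 Å long (1.37), C6-N5 is 2.27 Å long (0.09), N9-C7 is 2.32 Å long (0.09). The point at 100% of that stretch is not the path's end: its energy stands 28.7 kcal/mol above the minimum at the product end of the path. The step has a -91.6 kcal/mol reaction energy in electronic energy between the minima at the two ends of the path at B3LYP-D3(BJ)/def2-SVP in the gas phase.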